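Let's begin with what the forecaster had in front of it: the structures, the bonds that change, the level and the medium. It had no number of the calculation. You see the same drawing now: `C1CC([n:6]2[n:7][n:3][cH:9][n:2]2)C1>>C1CC([N-:6][N+:2]#[CH:9])C1.[N:3]#[N:7]`. As drawn, from left to right, this step is a loss of dinitrogen from a 2-substituted tetrazole to a nitrile imine.

Read the drawing with me. The reactant has a five-membered ring. A cyclobutyl group stands on N6, and C9 carries a hydrogen. Two bonds break as drawn, C9-N3 and N6-N7. The atoms N3 and N7 leave as dinitrogen, and N6, N2 and C9 remain as the nitrile imine.

What can you reason from that drawing alone? The forecaster reasoned that breaking this ring would be costly. It guessed a barrier from that cost. It also reasoned that the step would be uphill and that the ring's stabilisation would be largely lost before the new triple bond could compensate. It concluded that the transition state should be late and that both breaking bonds should already be long. And which bond should stretch further? The forecaster expected C9-N3 to be somewhat longer than N6-N7. It reasoned that the carbon end would be the weaker and more polarizable partner and that the nitrogen-nitrogen cleavage would lag slightly, though it was probably mistaken about the weaker link, which in such a ring is usually the nitrogen-nitrogen bond.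

Now you can open the calculation. Energies are given in electronic energy at ωB97M-V/def2-TZVP//B3LYP-D3(BJ)/def2-SVP in the gas phase and a barrier is counted from the reactant at its lowest located minimum, unless something else is named. Start with the whole step, where the calculation finds a reaction energy that comes to 27.1 kcal/mol between the separate, relaxed molecules of the two sides, in electronic energy at ωB97M-V/def2-TZVP//B3LYP-D3(BJ)/def2-SVP in the gas phase. And how high is the pass on the way there? Level after level on the same structures (the saddle point and the minima on both sides, from B3LYP-D3(BJ)/def2-SVP), the barrier in electronic energy above the reactant at its lowest located minimum in the gas phase reads 46.0 kcal/mol at B3LYP-D3(BJ)/def2-SVP, 52.2 kcal/mol at M06-2X/6-311+G(d,p), 55.1 kcal/mol at PBE0-D3(BJ)/def2-SVP, 53.5 kcal/mol at ωB97X-D/def2-TZVP and 53.0 kcal/mol at ωB97M-V/def2-TZVP. The blind forecast of 42.0 kcal/mol for the barrier in electronic energy above the reactant at its lowest located minimum at ωB97M-V/def2-TZVP//B3LYP-D3(BJ)/def2-SVP in the gas phase turned out 11.0 kcal/mol too low.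

What does the saddle point look like? It has a single imaginary frequency of 476i cm-1, and the path runs in one stage. Look at the carbon-nitrogen bond, where the optimised structures have C9-N3 at 1.35 Å at the reactant end of the path and C9-N3 at 1.80 Å at the transition state. The forecast of 2.15 Å for C9-N3 turned out 0.35 Å too long. Now take the nitrogen-nitrogen bond, with N6-N7 at 1.33 Å at the reactant end of the path and N6-N7 at 2.22 Å at the transition state. The forecast of 2.00 Å for N6-N7 turned out 0.22 Å too short. The guess that C9-N3 would be the longer bond, with the nitrogen-nitrogen cleavage lagging, does not hold.

Lengths are only one measure, so you should turn to the electrons as well. The bond orders are of Wiberg's kind, in the IAO basis and the charges are IAO charges, at B3LYP-D3(BJ)/def2-SVP. The saddle point has C9-N3 with a bond order of 0.53 at the transition state and N6-N7 with a bond order of 0.30. The bonds that stay show C9-N2 with a bond order of 1.89, N7-N3 with a bond order of 2.55 and N2-N6 with a bond order of 1.47. What about the charges? The atom bearing the cyclobutyl group goes from 0.15 e on N6 at the reactant end of the path to -0.18 e on N6 at the transition state. Along the leaving unit, the calculation has -0.21 e on N3 at the reactant end of the path and -0.04 e on N3 at the transition state.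

And the motion at the saddle point? Of the stretching of the two breaking bonds in the imaginary mode, C9-N3 makes up 92%. Along the path C9-N3 lags behind N6-N7, and the calculation assigns a synchronicity of 0.89 at the transition state.

How far along is the step at that point? C9-N3 has made 62% of its change in bond order at the transition state, and N6-N7 has made 78% of its change in bond order. On average the two breaking bonds stand at 70% of their change in bond order. The blind forecast that the transition state would be late holds: the transition state is late.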